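Bonds to make and break in `C[CH:6](/[CH:8]=[NH+:2]/[CH-:1]O)[CH3:3]>>C/[CH:6]=[CH:8]\[NH:2][CH:1](O)[CH3:3]`: C1-C3 has to be made, C3-C6 has to be broken. The class of this step gathers steps that start from one molecule, drawn from a public data set and recomputed alike, in each of which, as here, a carbon-carbon bond forms, a carbon-carbon bond breaks, a carbon-carbon single bond becomes a double bond and a carbon-nitrogen double bond becomes a single bond. In the steps of one class the same bonds change and the same ones share an atom; the members have at most 9 non-hydrogen atoms.

Reading the reactant, for later me: it is one open-chain molecule, neutral overall, with its two formal charges on neighbouring atoms. N2 carries the plus charge and one hydrogen, and it is double-bonded to C8. C1 is joined to N2 by a single bond as drawn, and it carries the minus charge, one hydrogen and a hydroxyl group. C8 bears one hydrogen and C6. C6 is the central carbon of an isopropyl group: it holds one hydrogen, the methyl carbon C3 and a second, unlabelled methyl group. The methyl group C3 is what changes partner, from C6 to C1.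

The product has no formal charges. C1 now bears the methyl group C3 through the new bond C1-C3, next to its hydroxyl group, one hydrogen and N2. C8-C6 rises to a double bond, drawn with N2 and the remaining methyl group cis. N2 is a neutral nitrogen with one hydrogen, singly bonded to C8.

Counted from the minimum at the reactant end of the path: electronic energies, gas phase, geometries from B3LYP-D3(BJ)/def2-SVP throughout. This step's barrier is 56.6 kcal/mol at M06-2X/def2-TZVP and 55.1 kcal/mol at ωB97M-V/def2-TZVP: it moves by -1.5 kcal/mol. That move has a median of -1.1 kcal/mol in its class (38 steps computed alike) and runs from -2.1 kcal/mol to -0.3 kcal/mol in eight of ten: this step lies inside that span. For a next step of this class computed alike, add the class's median to its barrier at M06-2X/def2-TZVP and allow 1.0 kcal/mol either way for the barrier at ωB97M-V/def2-TZVP: eight of ten or more of the counted steps lay inside. This step's own barriers, 56.6 kcal/mol at M06-2X/def2-TZVP and 55.1 kcal/mol at ωB97M-V/def2-TZVP, differ by 1.5 kcal/mol; the class's median added gives a sum of 55.5 kcal/mol, 0.4 kcal/mol away: within the allowance. This step is itself among the 38 steps counted.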